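What can be trusted before any calculation? Only what is drawn. The reactant `C[n:2]1[n:3][n:1][c:4](-c2ccc(C(F)F)cc2)[n:7]1` is a five-membered ring of four nitrogen atoms and one carbon atom. A methyl group sits on N2. C4 carries a phenyl ring, and that phenyl ring bears a difluoromethyl group at its para position. N2 has N3 and N7 as ring neighbours, and C4 has N1 and N7. So N7 stands between the two substituted ring atoms, and N1 and N3 carry no substituent at all.

The step as drawn is `C[n:2]1[n:3][n:1][c:4](-c2ccc(C(F)F)cc2)[n:7]1>>C[N-:2][N+:7]#[C:4]c1ccc(C(F)F)cc1.[N:3]#[N:1]`. As drawn, from left to right, this step is a loss of dinitrogen from a 2,5-disubstituted tetrazole to a nitrile imine.

What has to happen to the ring? Reading the two sides against each other, C4-N1 breaks and N2-N3 breaks. N1 and N3 leave as `N#N`. The other fragment, `C[N-:2][N+:7]#[C:4]c1ccc(C(F)F)cc1`, is an open chain in which N2 bears a formal negative charge and is bonded to N7. N7 bears a formal positive charge and is drawn with a triple bond to C4. The aryl group stays on C4 and the methyl group stays on N2. No new connection between atoms is drawn on the right-hand side.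

What could be said from these structures alone? The forecaster reasoned that giving up the five-membered ring would make the barrier a costly one. It expected the two ring bonds to break in a single passage through one transition state, with the path running in one stage. The forecaster argued that C4-N1 should change first. Stretching that bond should put partial positive character on C4, where the aryl ring and the lone pair of N7 could stabilise it. N2-N3 was expected to trail. The forecaster thought it would go only once N1 and N3 had gained enough triple-bond character to pull away. The forecaster pictured a central transition state because the ring would have to be heavily distorted before either fragment was recognisable.

Each of these claims needs a number before it can be believed, and a number means nothing until its reference point is known. Barriers are counted from the minimum at the reactant end of the path; unless something else is named they are given in electronic energy, in the gas phase, at B3LYP-D3(BJ)/def2-SVP. By bond order is meant the Wiberg bond order in the IAO basis.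

The plainest question comes up front: does the path have a single saddle point, or does something lie in between? The blind forecast that the path would run in one stage holds: the path runs in one stage.

What is there to look at along the path? The two ring bonds that break, each with a length and a bond order, and the energy beside them. Take C4-N1 and N2-N3 at a point near the start of the stretch. At 2% of the stretch of the path in which the bonds change the electronic energy at B3LYP-D3(BJ)/def2-SVP in the gas phase is 9.3 kcal/mol above the minimum at the reactant end of the path, with C4-N1 at 1.37 Å (bond order 1.27), N2-N3 at 1.44 Å (1.17).

Now the saddle point itself, and how far along the stretch does it stand? The transition state lies at 56% of the stretch of the path in which the bonds change. As to its place judged by the bonds, the blind forecast that the transition state would be central does not hold: judged by how far the bond changes have come, the transition state is late.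

How high is it? The calculation gives a 44.3 kcal/mol barrier in electronic energy above the minimum at the reactant end of the path at B3LYP-D3(BJ)/def2-SVP in the gas phase. Beside it stands a 52.3 kcal/mol barrier in electronic energy above the minimum at the reactant end of the path at ωB97M-V/def2-TZVP//B3LYP-D3(BJ)/def2-SVP in the gas phase. For the height itself: the blind forecast of 44.0 kcal/mol for the barrier in electronic energy above the minimum at the reactant end of the path at B3LYP-D3(BJ)/def2-SVP in the gas phase lies 0.3 kcal/mol under the calculated value and counts as a hit.

What about the sequence of the two bond changes? The blind forecast that C4-N1 would change before N2-N3 along the path stays open: the calculation does not settle it.

One more look is needed, at the same two ring bonds on the far side of the saddle point. At 77% of the stretch of the path in which the bonds change the electronic energy at B3LYP-D3(BJ)/def2-SVP in the gas phase is 38.9 kcal/mol above the minimum at the reactant end of the path, with C4-N1 at 2.16 Å (bond order 0.19), N2-N3 at 2.36 Å (0.15). The point at 77% of that stretch is not the path's end: its energy stands 13.3 kcal/mol above the minimum at the product end of the path. For the whole step the calculation finds a 25.6 kcal/mol reaction energy in electronic energy between the minima at the two ends of the path at B3LYP-D3(BJ)/def2-SVP in the gas phase.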